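Begin at the reactant end of the path, with the reaction as drawn: `COC(=O)c1cc[c:8](=[O:4])[nH:1]c1.[OH2:9]>>COC(=O)c1cc[c:8]([OH:4])[n:1]c1.[OH2:9]`. Take the left side. You have a six-membered ring that carries the ester group; in that ring N1 holds H1, and its neighbour C8 carries O4 as a carbonyl oxygen. Beside this ring molecule stands one molecule of water, with O9 holding H9. Now the right side. The former H1 is bonded to O9, the former H9 is bonded to O4, N1 holds no hydrogen, and C8 carries O4 as a hydroxyl group. So H1-N1 and O9-H9 break, H1-O9 and O4-H9 form, and C8-O4 drops to a single bond. N1, C8 and O4 make a chain of three atoms, so the ring molecule ends up with a hydrogen moved from N1 to O4. The water molecule gives away one hydrogen and takes up another. The ester group keeps all its bonds as drawn, so you can leave it aside.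

As drawn, from left to right, this step is a tautomerisation by a 1,3-proton shift over one relay molecule.

What the drawing leaves open is how high the path goes and how the bonds share out their change, so let us walk along it. One word on the numbers. The setting, unless another is named: electronic energy, B3LYP-D3(BJ)/ma-def2-SVP (with p functions on hydrogen), a conductor-like polarizable continuum model of water; a barrier is measured from the complex of the two partners; the geometries were optimised in that medium too. Bond orders are Wiberg bond orders in the IAO basis and charges are IAO charges.

Take H1 and H9 and the atoms on either side of them: once 1% of the stretch of the path in which the bonds change lies behind, the electronic energy at B3LYP-D3(BJ)/ma-def2-SVP (with p functions on hydrogen) in a conductor-like polarizable continuum model of water has come to 1.1 kcal/mol above the complex of the two partners; H1-O9 measures 1.76 Å (bond order 0.10), O4-H9 measures 1.71 Å (0.13), H1-N1 measures 1.04 Å (0.78), O9-H9 measures 0.99 Å (0.74).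

Now the top of the climb. Where does the transition state lie? The transition state comes at 54% of the stretch of the path in which the bonds change. How high is that saddle point? The calculation gives a barrier of 16.2 kcal/mol above the complex of the two partners, in electronic energy at B3LYP-D3(BJ)/ma-def2-SVP (with p functions on hydrogen) in a conductor-like polarizable continuum model of water; a second evaluation gives a barrier of 17.0 kcal/mol above the complex of the two partners, in electronic energy at ωB97M-V/def2-TZVP//B3LYP-D3(BJ)/ma-def2-SVP (with p functions on hydrogen) in a conductor-like polarizable continuum model of water. The path has a single stage. How far have the bonds come there, taken as a whole? At the transition state the four forming and breaking bonds stand, on average, at 52% of their change in bond order; under 40% counts as early and over 60% as late, so it is central; the per cent of the stretch measures something else, the place on the way.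

Do O4-H9 and O9-H9 change together or one after the other? Along the path O4-H9 and O9-H9 change together. Now the bonds at H1: H1-O9 is half changed at 51% of the stretch of the path in which the bonds change, and H1-N1 is half changed at 51% of that stretch.

Look once more at H1 and H9: once 100% of the stretch of the path in which the bonds change lies behind, the electronic energy at B3LYP-D3(BJ)/ma-def2-SVP (with p functions on hydrogen) in a conductor-like polarizable continuum model of water has come to 6.5 kcal/mol above the complex of the two partners; H1-O9 measures 1.00 Å (bond order 0.72), O4-H9 measures 1.00 Å (0.70), H1-N1 measures 1.73 Å (0.16), O9-H9 measures 1.66 Å (0.15). The step as a whole comes with a 5.9 kcal/mol reaction energy between the minima at the two ends of the path, in electronic energy at B3LYP-D3(BJ)/ma-def2-SVP (with p functions on hydrogen) in a conductor-like polarizable continuum model of water.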